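The groups on and next to the reacting atoms can be read from the reaction as drawn, `[CH3:6][OH:9].COc1ccccc1C[CH:8]=[O:1]>>[CH2:6]=[O:9].COc1ccccc1C[CH2:8][OH:1]`. The step drawn here, read from left to right, is an uncatalysed transfer of two hydrogens from an alcohol to a carbonyl group.

The alcohol is methanol, `[CH3:6][OH:9]`. Its carbon, C6, carries O9, H6 and two further hydrogens, and O9 carries H9. Nothing but hydrogen sits on C6 beside O9, and nothing but hydrogen sits on O9 beside C6. The carbonyl partner is the aldehyde `COc1ccccc1C[CH:8]=[O:1]`. Its carbon, C8, is double-bonded to O1 and carries one unnamed hydrogen and a methylene group. That methylene group joins C8 to a six-membered benzene ring, and the ring carbon next to the one bearing the methylene group carries a methoxy group. The methylene group, the ring and the methoxy group hold none of the atoms whose bonds change. Both molecules are neutral as drawn, and no third molecule stands in the scheme.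

Two bonds form and two break, while two further bonds change order. H6-C6 breaks and H6-C8 forms, so H6 passes from carbon to carbon. O9-H9 breaks and H9-O1 forms, so H9 passes from oxygen to oxygen. C6-O9 rises to a double bond, and C8-O1 drops to a single bond. The products are formaldehyde, `C=O`, and the primary alcohol `COc1ccccc1C[CH2:8][OH:1]`, whose new hydroxyl group stands on C8, now a second methylene carbon in the side chain.

On geometries from B3LYP-D3(BJ)/def2-SVP throughout: electronic energies in the gas phase, with barriers from the separated molecules. The barrier of this step: 20.8 kcal/mol at B3LYP-D3(BJ)/def2-SVP; 25.9 kcal/mol at B3LYP-D3(BJ)/def2-TZVP; the move, +5.1 kcal/mol. Its class, 75 steps computed alike, has a median of +5.4 kcal/mol for that change, with eight of ten from +4.5 kcal/mol to +6.1 kcal/mol: this step lies inside that span. What to allow for on a next step of this class computed alike: 0.9 kcal/mol around the barrier at B3LYP-D3(BJ)/def2-SVP with the class's median added, as in eight of ten or more of these steps. On this step itself 20.8 kcal/mol with the median added gives 26.2 kcal/mol, 0.3 kcal/mol from the 25.9 kcal/mol at B3LYP-D3(BJ)/def2-TZVP: within that allowance; without the median added the miss is 5.1 kcal/mol; this step is itself among the 75 steps counted.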